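Notes to self on this saddle point. Two bonds have to be made in `[CH:1]#[N+:7][O-:9].O=C1C=C(F)C(=O)[CH:2]=[CH:5]1>>O=C1C=C(F)C(=O)[C@@H:2]2[O:9][N:7]=[CH:1][C@H:5]12`: C1-C5 and O9-C2. Nothing is broken outright. C5-C2 drops to a single bond, and C1-N7 goes from a triple to a double bond as drawn.

Reading the left side: C1 carries one hydrogen and is triply bonded to N7, and N7 carries O9. N7 has the formal plus charge, O9 the formal minus. The partner is a six-membered ring with two carbonyl groups and one fluorine. C2 and C5 are the two ring carbons of the double bond that has no fluorine on it. Each bears one hydrogen, and each sits next to a carbonyl carbon. On the right, C1 is bonded to C5 and O9 to C2, so a new ring closes on the edge C2-C5. The fluorine-bearing double bond stays as drawn.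

The step drawn here, read from left to right, is a 1,3-dipolar cycloaddition of a nitrile oxide to an alkene.

The saddle point and the minima on both sides were optimised at B3LYP-D3(BJ)/def2-SVP in the gas phase. At that saddle point the reacting atoms form a ring of five atoms. Every other level here is a single point on those geometries.

Open points: how high is the barrier on these geometries? What does going to B3LYP/def2-SVP do to it, and what does going to B3LYP-D3(BJ)/def2-TZVP do? And what is the energy of the whole step?

Unless something else is named, barriers are counted from the separated molecules and given in electronic energy, in the gas phase, at B3LYP-D3(BJ)/def2-SVP.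

Shifts before barriers. With the basis set kept, set against B3LYP-D3(BJ)/def2-SVP, B3LYP/def2-SVP//B3LYP-D3(BJ)/def2-SVP raises the barrier, counted from the separated molecules, by 6.3 kcal/mol; both barriers are in electronic energy in the gas phase. With the basis set changed, set against B3LYP-D3(BJ)/def2-SVP, B3LYP-D3(BJ)/def2-TZVP//B3LYP-D3(BJ)/def2-SVP raises the barrier, counted from the separated molecules, by 2.4 kcal/mol; both barriers are in electronic energy in the gas phase.

Now the barriers themselves, in the same order, opening with the geometry's own level. The step has a barrier of 6.4 kcal/mol at B3LYP-D3(BJ)/def2-SVP in the gas phase, in electronic energy, above the separated molecules. Next comes a barrier of 12.7 kcal/mol at B3LYP/def2-SVP//B3LYP-D3(BJ)/def2-SVP in the gas phase, in electronic energy, above the separated molecules. The third entry for this saddle point is a barrier of 8.8 kcal/mol at B3LYP-D3(BJ)/def2-TZVP//B3LYP-D3(BJ)/def2-SVP in the gas phase, in electronic energy, above the separated molecules.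

The other end of the step is the product `O=C1C=C(F)C(=O)[C@@H]2ON=C[C@H]12`, set against `C#[N+][O-]` and `O=C1C=CC(=O)C(F)=C1`. Again in the same order, the step has a reaction energy of -33.5 kcal/mol at B3LYP-D3(BJ)/def2-SVP in the gas phase, in electronic energy, between the separate, relaxed molecules of the two sides. Next comes a reaction energy of -28.2 kcal/mol at B3LYP/def2-SVP//B3LYP-D3(BJ)/def2-SVP in the gas phase, in electronic energy, between the separate, relaxed molecules of the two sides. Closing the set is a reaction energy of -30.3 kcal/mol at B3LYP-D3(BJ)/def2-TZVP//B3LYP-D3(BJ)/def2-SVP in the gas phase, in electronic energy, between the separate, relaxed molecules of the two sides. Outside that comparison, ωB97M-V/def2-TZVP, which benchmarks usually find more accurate, gives this step a reaction energy of -40.8 kcal/mol on the same geometries.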